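The bonds that have to be made and broken stand in the reaction `N#Cc1ccc([S@:7]([CH2:2][CH:6]=[CH2:3])=[O:1])cc1>>N#Cc1ccc([S:7][O:1][CH2:3][CH:6]=[CH2:2])cc1`: C3-O1 forms and C2-S7 breaks. The step drawn here, read from left to right, is a [2,3]-sigmatropic rearrangement of an allylic sulfoxide or selenoxide (the Mislow-Evans type).

The reactant is a neutral sulfoxide with no formal charge drawn. S7 carries O1 through a drawn double bond, the allyl chain through its methylene carbon C2, and a six-membered aromatic ring through one ring carbon, and it is drawn as a stereocentre of defined configuration. O1 is terminal and bears no other atom. The allyl chain runs from C2 to the methine carbon C6 and on to the terminal methylene carbon C3; C2-C6 is drawn single and C3-C6 double. The chain carries only hydrogens beyond these bonds: two on C2, one on C6 and two on C3. The aromatic ring has a cyano group para to sulfur, and neither the ring nor the cyano group takes part in any listed bond change.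

Three further bonds change order as well. C3-C6 drops to a single bond, C6-C2 rises to a double bond, and S7-O1 drops to a single bond, so sulfur and oxygen stay joined. At the saddle point the reacting atoms S7, O1, C3, C6 and C2 form a ring of five atoms.

The product is a sulfenate ester. Its new bond is C3-O1, which gives O1 two single bonds, one to S7 and one to C3. S7 bears just O1 and the aromatic ring and is no longer a stereocentre, and C2 is now the terminal methylene carbon of the alkene.

Barriers from the reactant at its lowest located minimum, in electronic energy, in the gas phase, on geometries optimised at B3LYP-D3(BJ)/def2-SVP. The barrier of this step: 11.1 kcal/mol at B3LYP/def2-SVP; 10.7 kcal/mol at B3LYP-D3(BJ)/def2-SVP; the move, -0.4 kcal/mol. That move has a median of -0.8 kcal/mol in its class (114 steps computed alike) and runs from -1.5 kcal/mol to +0.1 kcal/mol in eight of ten: this step lies inside that span. In eight of ten or more of these steps the class's median, added to the barrier at B3LYP/def2-SVP, gave the barrier at B3LYP-D3(BJ)/def2-SVP to within 0.9 kcal/mol: on a next step of the class computed alike allow for that much. This step's own sum, 10.3 kcal/mol, misses its barrier at B3LYP-D3(BJ)/def2-SVP by 0.4 kcal/mol: within the allowance; with nothing added the two barriers lie 0.4 kcal/mol apart; this step is itself among the 114 steps counted. B3LYP-D3(BJ)/def2-SVP puts this step's barrier too low: on the same geometries ωB97M-V/def2-TZVP gives 23.0 kcal/mol.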